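In `C/[N:5]=[C:6](\C)[O:1][c:2]1ccccc1C1CC1>>C[N:5]([C:6](C)=[O:1])[c:2]1ccccc1C1CC1`, the bond to be made is C2-N5 and the bond to be broken is C2-O1. The step drawn here, read from left to right, is a Chapman rearrangement.

The reactant is an aryl imidate. Its carbon C6 carries a methyl group, a double bond to N5 and a single bond to O1. N5 has a methyl group of its own beside that double bond, and as drawn this methyl group and the methyl group on C6 stand on the same side of the double bond. O1 links C6 to C2, and C2 belongs to a benzene ring, a six-membered ring of carbon atoms. The ring carbon next to C2 carries a cyclopropyl group, a three-membered ring of carbon atoms, and the other four ring positions carry hydrogen. None of the bonds of the cyclopropyl group or of the two methyl groups is made or broken in this step.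

Reactant and product are isomers: the aryl group leaves O1 and ends up on N5. In the same step, C6-N5 drops to a single bond and O1-C6 rises to a double bond. The product is a tertiary amide. The new C2-N5 bond gives N5 three single bonds, to its methyl group, to the aryl ring and to C6, and C6 now bears a carbonyl oxygen, O1, which has no bond to the ring.

Electronic energies in the gas phase, barriers from the reactant at its lowest located minimum; both levels on geometries from B3LYP-D3(BJ)/def2-SVP. -2.9 kcal/mol: by so much this step's barrier moves from M06-2X/def2-TZVP, 44.9 kcal/mol, to ωB97M-V/def2-TZVP, 42.0 kcal/mol. Of its class 102 steps are computed alike: for them that move has a median of -3.0 kcal/mol, and eight of ten lie between -3.7 kcal/mol and -2.7 kcal/mol: this step lies inside that span. For a next step of this class computed alike: add the class's median to the barrier at M06-2X/def2-TZVP and allow for 0.7 kcal/mol: so near the sum came to the barrier at ωB97M-V/def2-TZVP in eight of ten or more of these steps. For this step too the sum came within the allowance: 41.9 kcal/mol, 0.1 kcal/mol from its barrier at ωB97M-V/def2-TZVP.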